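On seeing the structures, the forecaster thought the two molecules poorly matched. What exactly is on the page? The step as drawn is `COC(=O)[C:1](C)=[N+:6]=[N-:7].COC(=O)C[C:5]#[C:3]C>>COC(=O)C[C:5]1=[C:3](C)[C@:1](C)(C(=O)OC)[N:6]=[N:7]1`. The step drawn here, read from left to right, is a 1,3-dipolar cycloaddition of a diazo compound to an alkyne. Partner A is `COC(=O)[C:1](C)=[N+:6]=[N-:7]`, which bears C1, N6 and N7, and partner B is `C[C:3]#[C:5]CC(=O)OC`, which bears C3 and C5. C1 carries a methyl group and an ester group and is bonded to N6, and N7 is the terminal nitrogen. C3 carries a methyl group, and C5 carries a methylene that leads to a second ester group. C1-C3 forms and N7-C5 forms. These two new bonds close a five-membered ring of C1, C3, C5, N7 and N6. In the product C3-C5 and N6-N7 are both drawn as double bonds, C1-N6 has dropped from a double to a single bond, and C1 is a stereocentre.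

So what has to be known? How hard is this ring closure to reach, and what does its transition state look like?

The forecaster reasoned that the ester group on C1 would lower the energy and the nucleophilicity of the diazo unit. It reasoned that a methyl group on C3 and an ester-bearing methylene on C5 would do little to activate the alkyne toward a dipole. The forecaster judged that a bond between C1 and C3 would be costly with a methyl and an ester on one end and a methyl on the other. The forecaster assumed that the loss of translational and rotational freedom would add an entropic cost. The forecaster concluded that each of these costs should go into the free energy barrier.

Which bond should lead? The forecaster reasoned, mistakenly, that the ester group would make C1 the more electrophilic end of the dipole; even in a diazo ester, that carbon is the nucleophilic end. From that mistaken premise it expected the alkyne to attack there, and that C1-C3 should be the shorter and more developed bond. The forecaster pictured N7-C5 as lagging, with N7 still well separated from C5. The forecaster concluded that partly formed bonds and a partly bent alkyne would make the transition state central.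

Now to the calculation, one question at a time. Is there any intermediate to reckon with? The path runs in one stage. Before any height can mean anything, its terms must be fixed: here the level is ωB97M-V/def2-TZVP//B3LYP-D3(BJ)/def2-SVP in the gas phase, energies are told in free energy (low modes after Grimme, 1 atm) and a barrier is measured from the separated molecules, save where something else is named. How much does the whole step give back? Between its two ends the calculation has a reaction energy of -31.7 kcal/mol at ωB97M-V/def2-TZVP//B3LYP-D3(BJ)/def2-SVP in the gas phase, in free energy (low modes after Grimme, 1 atm), between the separate, relaxed molecules of the two sides.

What is paid on the way to the saddle point? The cost can be split by partner. The electronic distortion energy of partner B at B3LYP-D3(BJ)/def2-SVP in the gas phase, 12.8 kcal/mol, is smaller than that of partner A, 23.4 kcal/mol. Does the attraction between the distorted partners pay for all of it? The 23.4 kcal/mol of electronic energy to distort partner A, the 12.8 kcal/mol of electronic energy to distort partner B and the electronic interaction energy of -22.4 kcal/mol between them add up to the barrier of 13.8 kcal/mol in electronic energy above the separated molecules at B3LYP-D3(BJ)/def2-SVP in the gas phase. One more height remains, the one to set beside the forecast. The calculation arrives at a barrier of 34.7 kcal/mol at ωB97M-V/def2-TZVP//B3LYP-D3(BJ)/def2-SVP in the gas phase, in free energy (low modes after Grimme, 1 atm), above the separated molecules. The blind forecast of 29.0 kcal/mol for the barrier in free energy (low modes after Grimme, 1 atm) above the separated molecules at ωB97M-V/def2-TZVP//B3LYP-D3(BJ)/def2-SVP in the gas phase lies 5.7 kcal/mol under the calculated value.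

Now the saddle point itself: how long are the forming bonds? The optimised structure has C1-C3 at 2.30 Å at the transition state. The forecast of 2.25 Å for C1-C3 is 0.05 Å shorter than the calculated value and counts as a hit. On the nitrogen side the same structure has N7-C5 at 2.17 Å. The forecast of 2.65 Å for N7-C5 is 0.48 Å longer than the calculated value. The guess that C1-C3 would be the shorter of the two forming bonds does not hold. And how far must they go? The product end of the path has C1-C3 at 1.50 Å at the product end of the path and N7-C5 at 1.43 Å.

Lengths alone leave open how much bonding is present, so a bond order is needed. The bond orders are of Wiberg's kind, in the IAO basis and the charges are IAO charges, at B3LYP-D3(BJ)/def2-SVP. The bond order of C1-C3 at the transition state, 0.28, and that of N7-C5, 0.31, are about the same. The bonds that the two molecules bring with them show a bond order of 1.23 for C1-N6 at the transition state, a bond order of 2.44 for C3-C5 and a bond order of 2.26 for N6-N7. How far along the way to the product is all this? C1-C3 stands at 28% of its change in bond order, and N7-C5 stands at 29% of its change in bond order. What single measure compares the two forming bonds? The calculation records a synchronicity of 1.00 at the transition state. On average the two forming bonds stand at 28% of their change in bond order at the transition state. The blind forecast that the transition state would be central does not hold: the transition state is early.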